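Start with what the drawing itself settles: `COC(=O)[c:3]1c(=O)o[cH:9][cH:5][cH:6]1.c1csc([CH:1]=[CH2:8])n1>>COC(=O)[C@@:3]12C(=O)O[C@@H:9]([CH:5]=[CH:6]1)[CH2:8][C@H:1]2c1nccs1`. In `COC(=O)[c:3]1[cH:6][cH:5][cH:9]oc1=O` the ester group sits on C3, and the ring carbonyl carbon stands next to C3. C9 carries the ring oxygen and one hydrogen. In `[CH2:8]=[CH:1]c1nccs1` the thiazole ring sits on C1, and C8 is a methylene end. The step drawn here, read from left to right, is a Diels-Alder reaction of a 2-pyrone with an alkene. Two bonds form, C3-C1 and C9-C8. C1-C8, C3-C6 and C5-C9 drop to single bonds, and C6-C5 rises to a double bond. The ring oxygen and the carbonyl carbon stay in the product, as a link between C9 and C3.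

What has to be known next is the height of the saddle point, and any such height belongs to a named level. The saddle point and the minima on both sides were optimised at B3LYP-D3(BJ)/def2-SVP in gas phase, and each other level here is a single point on those geometries. What follows is electronic energy at B3LYP-D3(BJ)/def2-SVP in the gas phase wherever nothing else is named, with each barrier counted from the separated molecules.

A careful reader now has two questions. What does the dispersion term do to this barrier? And what does the change to M06-2X/def2-TZVP do to it? Take the dispersion term alone. At B3LYP-D3(BJ)/def2-SVP, in electronic energy, the D3(BJ) dispersion term lowers the barrier, counted from the separated molecules, by 14.6 kcal/mol. Now the second change: in electronic energy in the gas phase, the change from B3LYP-D3(BJ)/def2-SVP to M06-2X/def2-TZVP//B3LYP-D3(BJ)/def2-SVP raises the barrier, counted from the separated molecules, by 7.0 kcal/mol.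

Those are shifts, and a shift leaves open the height of the barrier at each level. How high is it, then? On the geometries optimised at B3LYP-D3(BJ)/def2-SVP, the saddle point's and those of the minima on both sides, the barrier in electronic energy above the separated molecules in the gas phase comes to 7.7 kcal/mol at B3LYP-D3(BJ)/def2-SVP, 22.3 kcal/mol at B3LYP/def2-SVP and 14.7 kcal/mol at M06-2X/def2-TZVP.

One matter remains open: how much energy separates the two sides of the step, and does that number depend on the level as well? The calculation finds a -25.9 kcal/mol reaction energy in electronic energy between the separate, relaxed molecules of the two sides at B3LYP-D3(BJ)/def2-SVP in the gas phase. Next comes a -13.1 kcal/mol reaction energy in electronic energy between the separate, relaxed molecules of the two sides at B3LYP/def2-SVP//B3LYP-D3(BJ)/def2-SVP in the gas phase. The third of these numbers is a -26.7 kcal/mol reaction energy in electronic energy between the separate, relaxed molecules of the two sides at M06-2X/def2-TZVP//B3LYP-D3(BJ)/def2-SVP in the gas phase.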